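A: Start with the hydrazine as drawn, `C=[C:3](C)[NH:8][N:5](C)[CH3:1]`. N8 carries one hydrogen and sits on C3, an alkene carbon that also bears a methyl group and a terminal methylene end. N5 is bonded to N8 and holds two methyl groups. C1 is one of those methyl carbons, and H1 is one of its hydrogens.

B: And the products?

A: Propene, `C=[CH:3]C`, and a charge-separated fragment, `[H]/[N:8]=[N+:5](\[CH2-:1])C`, with a formal plus on N5 and a formal minus on C1. Three bonds are redrawn. C3-H1 forms. C1-H1 breaks. N8-C3 breaks. In the drawing N5-N8 rises to a double bond.

B: H1, C1, N5, N8 and C3 make the count of reacting atoms five, so the transition state is a ring of five atoms. What did the forecaster make of it?

A: The forecaster reasoned that a carbon-to-carbon hydrogen shift through so small a ring should be costly. It reasoned that C1 has nothing to help it let go of H1 except the positive nitrogen arising beside it, so a high barrier was expected.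

B: And the position of the saddle point?

A: The forecaster thought that creating separated charges without a medium should cost energy, so the transition state should be late. It expected H1 to sit largely on C3 there, with the bond from nitrogen to C3 largely gone.

B: Sequence?

A: The forecaster pictured the hydrogen starting toward C3, and it thought that the bond to nitrogen would loosen in response. It expected all of this to happen in one stage through one saddle point.

B: Then let us walk the path. Conventions, please.

A: For the energies, what follows is electronic energy at B3LYP-D3(BJ)/def2-SVP in the gas phase wherever nothing else is named, with each barrier counted from the minimum at the reactant end of the path. For the bonds, by bond order is meant the Wiberg bond order in the IAO basis, by charge the IAO charge.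

B: Take the middle of the stretch and look at where H1 stands between its two carbons.

A: There, 50% into the stretch of the path in which the bonds change, the electronic energy at B3LYP-D3(BJ)/def2-SVP in the gas phase stands at 68.8 kcal/mol above the minimum at the reactant end of the path; C3-H1 is 1.48 Å long (bond order 0.36), C1-H1 is 1.34 Å long (0.59), N8-C3 is 2.02 Å long (0.56).

B: Where is the top from there?

A: The calculation puts it a few steps on: the transition state comes at 55% of the stretch of the path in which the bonds change. On the position: the blind forecast that the transition state would be late does not hold: judged by how far the bond changes have come, the transition state is central.

B: Does any of the three bonds stand out at the top?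

A: The calculation says C3-H1, C1-H1 and N8-C3 are about equally far along at the transition state. On the sequence: the blind forecast that C3-H1 would change before N8-C3 along the path stays open: the calculation does not settle it.

B: How high is the top?

A: The calculation gives a barrier of 70.8 kcal/mol in electronic energy above the minimum at the reactant end of the path at B3LYP-D3(BJ)/def2-SVP in the gas phase. A second functional on the same geometries gives a barrier of 75.9 kcal/mol in electronic energy above the minimum at the reactant end of the path at ωB97M-V/def2-TZVP//B3LYP-D3(BJ)/def2-SVP in the gas phase.

B: Against the estimate?

A: On the height: the blind forecast of 52.0 kcal/mol for the barrier in electronic energy above the minimum at the reactant end of the path at B3LYP-D3(BJ)/def2-SVP in the gas phase came out 18.8 kcal/mol too low.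

B: Now the product end. What is left to look at is the distance between the two fragments and the energy there.

A: At that end, 99% into the stretch of the path in which the bonds change, the electronic energy at B3LYP-D3(BJ)/def2-SVP in the gas phase stands at 46.9 kcal/mol above the minimum at the reactant end of the path; C3-H1 is 1.09 Å long (bond order 0.89), C1-H1 is 1.98 Å long (0.05), N8-C3 is 2.48 Å long (0.06).

B: Any sign of a resting place between the two ends?

A: On the shape of the path: the blind forecast that the path would run in one stage holds: the path runs in one stage.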